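Bonds to make and break, read off `C[C:9]#[N+:4][N-:10]/[CH:2]=[C:3](/C1CCC1)[CH3:5]>>C/[CH:9]=[N:4]/[N:10]=[CH:2]\[C:3](C1CCC1)=[CH2:5]`: H5-C9 forms and H5-C5 breaks. The step drawn here, read from left to right, is a [1,6] shift of hydrogen from a methyl group, cis to the dipole on the far carbon of the vinyl group, to the nitrile carbon of an N-vinyl nitrile imine, giving an azine. This shift is one of two rival steps of this nitrile imine, and this calculation does not show it to beat the other, ring closure to a 4H-pyrazole.

On the left stands the nitrile imine, an uncharged molecule drawn with a formal plus on N4 and a formal minus on N10. Its nitrile carbon, C9, is triply bonded to N4, carries a methyl group and has no hydrogen. The vinyl group hangs on N10 through C2, which bears one hydrogen and is doubly bonded to C3. C3 carries a cyclobutyl ring, and its methyl group is C5, with H5 as one of the three hydrogens there. The chain from C5 to C9 runs through C3, C2, N10 and N4, six atoms counting both ends.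

On the right stands the azine, drawn with no formal charges. C9 holds the former H5 beside its methyl group, and C5 is a methylene end with two hydrogens. In the drawing, C5-C3 rises to a double bond and C2-N10 rises to a double bond. C3-C2 drops to a single bond, and N4-C9 is a double bond where the left side has a triple one.

For both reaction energies the reactant side's energy is taken off the product side's: a difference between the reactant and the product, each at its lowest located minimum; a single level serves throughout, B3LYP-D3(BJ)/def2-SVP in the gas phase, for geometries and harmonic frequencies too; in this class one molecule becomes another. The correction of this step is +0.8 kcal/mol: its reaction energy is -18.8 kcal/mol in electronic energy and -18.0 kcal/mol with zero-point energy. With the count of molecules unchanged no vibration is won from free motion or lost to it; each vibration holds zero-point energy even at absolute zero, and the correction comes from how stiff the vibrations are on either side. Whatever the class, over 17,607 computed steps in which one molecule becomes another, the largest with 26 non-hydrogen atoms, the corrections centre on a median of 0.0 kcal/mol, with four in five between -0.9 kcal/mol and +1.9 kcal/mol; where no class is known, the rule by the count of molecules adds nothing to the electronic reaction energy; keep a margin of 1.9 kcal/mol. In this class by itself 99 steps are counted: a median correction of +0.7 kcal/mol, with four in five from +0.3 kcal/mol to +1.0 kcal/mol; this step lies inside that range. The class's rule gives a further step's reaction energy with zero-point energy as its electronic reaction energy plus 0.7 kcal/mol, and its margin is 0.4 kcal/mol (how far that range reaches from its median: at least four in five of the counted steps stay within that margin); what the margin covers is the correction's spread, not the error of a reaction energy; the class's margin, 0.4 kcal/mol, is more than half of its median correction's 0.7 kcal/mol: the class's rule tells the sign of the correction rather than its size. Here the rule by the count of molecules leaves -18.8 kcal/mol as it stands, and the calculation gives -18.0 kcal/mol: a gap of 0.8 kcal/mol, inside that rule's margin of 1.9 kcal/mol. The class's rule, worked likewise: -18.8 kcal/mol plus 0.7 kcal/mol gives -18.1 kcal/mol, and that lies 0.1 kcal/mol from the computed -18.0 kcal/mol, inside the class's margin of 0.4 kcal/mol; of the two the class's rule lands nearer.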